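The nitrone `C/[N+:8]([O-:1])=[CH:3]/C1CC1` carries a methyl group on N8, which bears the formal positive charge, and a cyclopropyl group on C3, while O1 bears the formal negative charge. The alkene `C[C:4](C(=O)C(F)(F)F)=[CH2:6]` has a bare methylene end at C6, and at C4 it bears both a methyl group and a trifluoroacetyl group. C3 and O1 are the two ends of the dipole, and C4 and C6 are the two ends of the double bond, so the two molecules can be joined in two orientations.

In the first orientation, the substituted carbon C4 meets the carbon end of the dipole, and C3-C4 and O1-C6 form, as in `C/[N+:8]([O-:1])=[CH:3]/C1CC1.C[C:4](C(=O)C(F)(F)F)=[CH2:6]>>C[N:8]1[O:1][CH2:6][C@:4](C)(C(=O)C(F)(F)F)[C@H:3]1C1CC1`. In the second, the substituted carbon C4 meets the oxygen end, and C3-C6 and O1-C4 form, as in `C/[N+:8]([O-:1])=[CH:3]/C1CC1.C[C:4](C(=O)C(F)(F)F)=[CH2:6]>>C[N:8]1[O:1][C@:4](C)(C(=O)C(F)(F)F)[CH2:6][C@H:3]1C1CC1`. Two new bonds form on every path, C3-N8 drops to a single bond, C4-C6 drops to a single bond, and the product holds a five-membered ring of N8, O1, C3, C4 and C6. Each orientation comes in an endo and an exo form, with the trifluoroacetyl group as the reference group. That makes four paths: endo substituted carbon at oxygen, exo substituted carbon at carbon, exo substituted carbon at oxygen and endo substituted carbon at carbon.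

The forecaster reasoned that the trifluoroacetyl group would make the alkene a very strong acceptor. It reasoned that the nitrone would act as the electron-rich partner with O1 as its nucleophilic end. The forecaster argued that the methylene C6 would be the electrophilic end, since negative charge building at C4 should be stabilized by the adjacent carbonyl. It thought that bonding O1 to C4 would fight this polarization. The forecaster expected that the two paths joining O1 to C6 would lie below the two paths joining O1 to C4. The forecaster judged that endo would lie below exo within the substituted carbon at carbon pair. It thought that exo would lie below endo within the substituted carbon at oxygen pair, because the endo trifluoroacetyl group would be pushed against the methyl group on N8.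

Energies are given in electronic energy at ωB97M-V/def2-TZVP//B3LYP-D3(BJ)/def2-SVP in the gas phase and a barrier is counted from the separated molecules, unless something else is named. The blind forecast that the barriers would rise in the order the endo substituted carbon at carbon path, the exo substituted carbon at carbon path, the exo substituted carbon at oxygen path and the endo substituted carbon at oxygen path does not hold: in rising order of the barrier in electronic energy above the separated molecules at ωB97M-V/def2-TZVP//B3LYP-D3(BJ)/def2-SVP in the gas phase: the endo substituted carbon at carbon path, 4.3 kcal/mol; the endo substituted carbon at oxygen path, 6.5 kcal/mol, and the exo substituted carbon at carbon path, 7.5 kcal/mol, about the same; the exo substituted carbon at oxygen path, 10.7 kcal/mol.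

For the progress of the bonds at each transition state, the bond orders are of Wiberg's kind, in the IAO basis, at B3LYP-D3(BJ)/def2-SVP. The endo substituted carbon at oxygen path joins C3 to C6 and O1 to C4, and its saddle point shows lengths of 2.00 Å for C3-C6 and 2.39 Å for O1-C4 at the transition state of the endo substituted carbon at oxygen path. C3-C6 has covered 51% of the way to its product bond order, and O1-C4 has covered 21% of the way to its product bond order. The exo substituted carbon at carbon path pairs the atoms the other way, and the optimised structure has lengths of 2.53 Å for C3-C4 and 1.70 Å for O1-C6 at the transition state of the exo substituted carbon at carbon path. C3-C4 has covered 24% of the way to its product bond order, and O1-C6 has covered 63% of the way to its product bond order. The exo substituted carbon at oxygen path again joins C3 to C6 and O1 to C4, and its saddle point has lengths of 2.02 Å for C3-C6 and 2.30 Å for O1-C4 at the transition state of the exo substituted carbon at oxygen path. C3-C6 has covered 51% of the way to its product bond order, and O1-C4 has covered 27% of the way to its product bond order. The endo substituted carbon at carbon path again joins C3 to C4 and O1 to C6, and its transition state comes with lengths of 2.61 Å for C3-C4 and 1.68 Å for O1-C6 at the transition state of the endo substituted carbon at carbon path. C3-C4 has covered 19% of the way to its product bond order, and O1-C6 has covered 65% of the way to its product bond order.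

At ωB97M-V/def2-TZVP, the endo substituted carbon at carbon path is favoured over the endo substituted carbon at oxygen path, of the paths computed. The barrier in electronic energy above the separated molecules at ωB97M-V/def2-TZVP//B3LYP-D3(BJ)/def2-SVP in the gas phase of the endo substituted carbon at oxygen path lies 2.2 kcal/mol above that of the endo substituted carbon at carbon path. Some of the levels tried name a different winner.

Which of the two new bonds has travelled furthest at each saddle point? O1-C6 is further along than C3-C4 at the transition state of the endo substituted carbon at carbon path, and O1-C6 is further along than C3-C4 at the transition state of the exo substituted carbon at carbon path. C3-C6 is further along than O1-C4 at the transition state of the endo substituted carbon at oxygen path, and at the transition state of the exo substituted carbon at oxygen path, O1-C4 is less advanced than C3-C6.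

And where does each transition state stand along its path? In the calculation, the transition state of the endo substituted carbon at carbon path is central, and the transition state of the exo substituted carbon at carbon path is central. On the remaining two paths, the transition state of the exo substituted carbon at oxygen path is early, and the transition state of the endo substituted carbon at oxygen path is early.

Beyond the saddle points stand the four ring products. For these, in rising order of the reaction energy in electronic energy between the separate, relaxed molecules of the two sides at ωB97M-V/def2-TZVP//B3LYP-D3(BJ)/def2-SVP in the gas phase: the exo substituted carbon at oxygen path, -34.7 kcal/mol; the endo substituted carbon at oxygen path, -30.6 kcal/mol, and the endo substituted carbon at carbon path, -30.5 kcal/mol, about the same; the exo substituted carbon at carbon path, -28.0 kcal/mol.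

The functional used for the geometries gives a barrier on the endo substituted carbon at carbon path of -0.9 kcal/mol in electronic energy above the separated molecules at B3LYP-D3(BJ)/def2-SVP in the gas phase. Beside it stands a barrier on the endo substituted carbon at oxygen path of -0.8 kcal/mol in electronic energy above the separated molecules at B3LYP-D3(BJ)/def2-SVP in the gas phase.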